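`C[C:5](Cl)=[C:9]=O.CC(C)[CH:2]=[O:1]>>CC(C)[C@H:2]1[C@@:5](C)(Cl)[C:9](=O)[O:1]1`

`CC(C)[C:5](C)=[C:9]=O.CC(C)[CH:2]=[O:1]>>CC(C)[C@:5]1(C)[C:9](=O)[O:1][C@@H:2]1C(C)C`

Each of the two reactions drawn here, read from left to right, is a [2+2] cycloaddition of a ketene with a carbonyl compound to a beta-lactone.

The chloro member and the isopropyl member differ in one group: the chlorine on C5 of the ketene in the chloro member is an isopropyl group in the isopropyl member. Every other atom is drawn alike in the two. The ketene in each member also has a methyl group on C5. C5 is double-bonded to C9, and C9 carries the ketene oxygen through a second double bond. The partner in both reactions is isobutyraldehyde, whose aldehyde carbon C2 carries a hydrogen and an isopropyl group of its own and is double-bonded to O1. Two bonds form in each reaction: C5-C2 and C9-O1. C5-C9 drops to a single bond, and C2-O1 drops to a single bond. The changed group sits directly on a reacting atom, C5, one end of the new C5-C2 bond. The products are four-membered rings of C2, C5, C9 and O1, with the ketene oxygen now a carbonyl oxygen on C9. In each product, C5 bears the methyl group and the varied group, and C2 bears the hydrogen and the aldehyde's isopropyl group. Each product is drawn as one stereoisomer.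

No lower barrier is named where the two lie within 1.0 kcal/mol; all barriers here are electronic energies in the gas phase; the zero of both barriers is the separated molecules; no structure is optimised anew for either level: the geometries are those of B3LYP-D3(BJ)/def2-SVP.

The chloro member comes to a barrier of 23.8 kcal/mol at B3LYP/def2-SVP, the isopropyl member to one of 30.3 kcal/mol: the two lie 6.5 kcal/mol apart, and the chloro member has the lower barrier.

The barriers at B3LYP-D3(BJ)/def2-SVP are 16.3 kcal/mol for the chloro member and 22.9 kcal/mol for the isopropyl member; between the two lies a gap of 6.6 kcal/mol, the chloro member being the lower.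

The barriers move by -7.5 kcal/mol for the chloro member and by -7.4 kcal/mol for the isopropyl member between B3LYP/def2-SVP and B3LYP-D3(BJ)/def2-SVP; taken as the isopropyl member's barrier less the chloro member's, the gap is +6.5 kcal/mol at B3LYP/def2-SVP and +6.6 kcal/mol at B3LYP-D3(BJ)/def2-SVP, a move of 0.1 kcal/mol.

With 461 pairs of 357 reactions of this class counted, 5.6 kcal/mol is the median size of a barrier's move and 0.7 kcal/mol that of a gap's; eight of ten gaps move by 1.4 kcal/mol or less; of the 356 pairs whose gap is called at B3LYP/def2-SVP, the order is kept at B3LYP-D3(BJ)/def2-SVP by 318, turned round by 1 and too close to call for 37; this pair is among those counted.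

Turning to a further pair of the class, what the gap is at B3LYP/def2-SVP serves as the estimate at B3LYP-D3(BJ)/def2-SVP, and 1.4 kcal/mol is what eight of ten keep within; a single barrier is another matter: its median move, 5.6 kcal/mol, is at least twice the gap's, 0.7 kcal/mol; these numbers are on the change of level alone, not on how true either level is.

This pair's own move of the gap, 0.1 kcal/mol, lies within the 1.4 kcal/mol of eight in ten; the chloro member has the lower barrier at B3LYP/def2-SVP and at B3LYP-D3(BJ)/def2-SVP alike: the order holds.

How often such an estimate holds was counted on some computed cases of the class; for further cases it may hold less often.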